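Which bonds have to be made and broken in `O=[C:3](O)[NH2:9].C=[CH:6]C>>C=[C:6](C)[C:3](=O)O.[NH3:9]`, and what do two kinds of calculation on one set of geometries say about its barrier and about a next step of its class? The bonds to be made are C6-C3 and H6-N9, and the bonds to be broken are C6-H6 and C3-N9. The class of this step gathers steps that start from two molecules, drawn from a public data set and recomputed alike, in each of which, as here, a carbon-carbon bond forms, a hydrogen-nitrogen bond forms, a carbon-hydrogen bond breaks and a carbon-nitrogen bond breaks. Membership goes by the changing bonds and by which of them share an atom, not by what else the molecules bear; the largest member has 10 non-hydrogen atoms. One molecule is carbamic acid: its carbonyl carbon C3 bears a doubly bound oxygen, a hydroxyl group and the amino nitrogen N9, and N9 carries two hydrogens. The other molecule is propene, and its reacting carbon is the central one: C6 is doubly bound to the methylene carbon and singly bound to the methyl carbon, and its remaining bond goes to the hydrogen H6. Both molecules are neutral as drawn. The four changing bonds share their atoms in a closed sequence, with C6 bound in turn to H6 and C3, and N9 bound in turn to C3 and H6. At the saddle point, C6, H6, N9 and C3 form a ring of four atoms. The new C6-C3 bond makes methacrylic acid, in which C6 bears the carboxyl carbon C3 in place of H6, and C3 bears C6 in place of N9. The new H6-N9 bond makes ammonia, in which N9 bears three hydrogens. Geometries from B3LYP-D3(BJ)/def2-SVP; on them electronic energies in the gas phase, barriers from the separated molecules. This step's barrier reads 78.8 kcal/mol at B3LYP/def2-SVP and 73.5 kcal/mol at B3LYP-D3(BJ)/def2-SVP, a move by -5.3 kcal/mol. The 130 steps of its class computed alike show -6.1 kcal/mol in the median for that change, eight of ten between -7.7 kcal/mol and -4.8 kcal/mol: this step lies inside that span. What carries over to a next step computed alike is the barrier at B3LYP/def2-SVP plus the class's median, with an allowance of 1.6 kcal/mol, as an estimate of the barrier at B3LYP-D3(BJ)/def2-SVP: of the steps counted, eight of ten or more bear that out. If nothing is added, this step's barrier at B3LYP/def2-SVP is 5.3 kcal/mol off the one at B3LYP-D3(BJ)/def2-SVP; the class's median added gives a sum of 72.7 kcal/mol, 0.8 kcal/mol away: within the allowance. This step belongs to the 130 steps counted.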